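A: The groups around the reacting atoms can be read off the drawing: `c1(C2CC2)c(c[n:7]c2ccc(OC(C)C)cc12)/C=C/C(=O)O.[Br:1][CH2:5]C=C>>[CH2:5]([n+:7]1cc(c(C2CC2)c2cc(OC(C)C)ccc12)/C=C/C(O)=O)C=C.[Br-:1]`. N7 is a ring nitrogen with two ring carbons as neighbours: one carries a hydrogen, the other is a ring-fusion carbon. The next ring carbon beyond the hydrogen-bearing one holds the alkene chain with the carboxylic acid, and the carbon after that holds the cyclopropyl group. The isopropoxy group stands on the other ring.

B: And the second partner?

A: C5 is a methylene carbon between Br1 and a vinyl group.

B: Which bonds change?

A: N7-C5 forms and C5-Br1 breaks. In the product, N7 carries the allyl group and Br1 stands alone as bromide. The drawing shows a halide displacement at carbon by the ring nitrogen of a pyridine-type ring.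

B: How long are N7-C5 and C5-Br1 at the saddle point, and what are the lengths to set beside them?

A: The calculation returns C5-Br1 measuring 1.96 Å at the start of the path and N7-C5 measuring 1.48 Å at the product end. Next to those stand lengths of 1.95 Å for N7-C5 and 2.59 Å for C5-Br1 at the saddle point.

B: What does a second measure say about these two bonds?

A: Here bond orders (Wiberg) and charges were taken from GFN2-xTB. The optimised structure shows N7-C5 with a bond order of 0.38 in the transition state and C5-Br1 with a bond order of 0.41.

B: Which partner gives electrons?

A: In the computed charges, the substrate has given up charge at the saddle point, and the allyl bromide has taken up charge at the transition state.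

B: How high is the step?

A: The source of both energies and geometries is OrbMol v2, which is a neural network potential. Here the zero is the isolated molecules, in gas-phase electronic energy, save where noted. The step carries a 25.0 kcal/mol barrier. The path began from a single starting conformer. The potential imitates ωB97M-V with def2-TZVPD.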